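Start at the reactant end, with `C[C@@:1]1([CH:7]=O)[CH:3]=[CH:5][CH:4]=[C:8]1F`. The ring has five carbons, in the order C1, C3, C5, C4, C8 going around. C1 is the ring carbon with four single bonds: to C3, to C8, to the methyl group and to C7, the carbonyl carbon of the acyl group. C3-C5 and C4-C8 are the two ring double bonds, joined through the single bond C5-C4. The fluorine is on C8, and C3, C5 and C4 carry one hydrogen each.

The whole step, left to right: `C[C@@:1]1([CH:7]=O)[CH:3]=[CH:5][CH:4]=[C:8]1F>>C[C:1]1=[C:8](F)[CH:4]=[CH:5][C@H:3]1[CH:7]=O`. The step drawn here, read from left to right, is a [1,5]-sigmatropic shift of an acyl group around a cyclopentadiene ring.

Now compare the two sides atom by atom. C7-C3 forms and C7-C1 breaks. C1 and C3 are directly bonded in the ring, so C7 moves between neighbouring atoms. On the right-hand side C3 is the ring carbon with four single bonds: to C1, to C5, to its hydrogen and to C7. C1 keeps the methyl group, and the fluorine stays on C8. The ring double bonds shift as well: C3-C5 drops to a single bond, C4-C8 drops to a single bond, C1-C8 rises to a double bond and C5-C4 rises to a double bond. The ring is five-membered on both sides, and the carbonyl group is drawn alike on both. What the drawing leaves open is how all this spreads along the path.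

Conventions for these notes: the level is B3LYP-D3(BJ)/def2-SVP in the gas phase, the energies are given in electronic energy and a barrier is counted from the minimum at the reactant end of the path, unless something else is named. For the bonds, by bond order is meant the Wiberg bond order in the IAO basis, by charge the IAO charge.

The atom to watch is C7. Around C7, at 3% of the stretch of the path in which the bonds change, the electronic energy at B3LYP-D3(BJ)/def2-SVP in the gas phase is 2.6 kcal/mol above the minimum at the reactant end of the path, with C7-C3 at 2.23 Å (bond order 0.10), C7-C1 at 1.57 Å (0.86).

Where on the stretch does the transition state lie? The transition state comes at 44% of the stretch of the path in which the bonds change. How high does it stand? The climb comes out as a 13.6 kcal/mol barrier above the minimum at the reactant end of the path, in electronic energy at B3LYP-D3(BJ)/def2-SVP in the gas phase. The second computed value is a 14.9 kcal/mol barrier above the minimum at the reactant end of the path, in electronic energy at ωB97M-V/def2-TZVP//B3LYP-D3(BJ)/def2-SVP in the gas phase.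

How far along the way are C7-C3 and C7-C1 at that point? Early or late is judged here by the bond orders: on average the two forming and breaking bonds have come 48% of their way at the transition state (early under 40%, late over 60%), which makes it central; the place on the way, in per cent of the stretch, is a second measure. Which of the two stands further along there? At the transition state, C7-C1 and C7-C3 are about equally far along.

Do C7-C1 and C7-C3 change together, or one after the other? Along the path C7-C1 and C7-C3 change together. C7-C3 reaches half of its change at 45% of the stretch of the path in which the bonds change, and C7-C1 reaches half of its change at 44% of that stretch. The path has a single stage.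

Back at C7, at 50% of the stretch of the path in which the bonds change, the electronic energy at B3LYP-D3(BJ)/def2-SVP in the gas phase is 12.2 kcal/mol above the minimum at the reactant end of the path, with C7-C3 at 1.76 Å (bond order 0.61), C7-C1 at 1.92 Å (0.34). At 50% of that stretch the path is not yet at its end: the energy there lies 14.6 kcal/mol above the minimum at the product end of the path. The calculation gives a reaction energy that comes to -2.4 kcal/mol between the minima at the two ends of the path, in electronic energy at B3LYP-D3(BJ)/def2-SVP in the gas phase.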